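Every atom keeps its partners across this step. The connections at the start are the connections at the end, and I only follow a turn about a single axis. I begin with `C1[CH:2]([N:4]([C@@H:1](C([NH:5]C(C)(C)C)=O)c2cnccc2)[C:7](=[O:6])[c:3]2ccc(c[n:8]2)C(F)(F)F)C1`, molecule A. Then I take `C1[CH2:10][CH:13]([N:9]([CH:11]2CCCCCCC2)[C:12](=[O:14])[CH2:15]C)CCN1CCCOc1ccc(F)cc1`, molecule B. OrbMol v2 (a neural network potential) gave the energies and structures. I read the first drawing. N4 carries C2 of a cyclopropyl ring and C1, and C1 holds a pyridine ring and a side-chain amide with a tert-butyl group. C7 holds O6 and an aromatic ring through C3, with ring nitrogen N8 bonded to C3. I read the second drawing. N9 carries C11 of a cyclooctyl ring and C13 of a piperidine ring. C12 holds O14 and an ethyl group through C15. The step, each time, is a turn around the bond from carbon to nitrogen of a tertiary amide. At both axes a carbonyl carbon meets a nitrogen with a pair of ring-bearing carbon groups. The carbonyl side is where they part: C7 has an aromatic ring, and C12 has an ethyl group. These molecules differ in more than the groups beside the axis. Molecule A has a trifluoromethyl group on its aromatic ring and a tert-butyl amide on C1. Molecule B has a propyl chain on the piperidine nitrogen, ending in a fluorophenoxy group. I am ready for the energies. The zero is the starting minimum, with gas-phase electronic energy. I find a saddle point 12.1 kcal/mol above the start for molecule A. Each barrier comes from one starting conformer only. I place the groups on N4 first. At the start C2 of molecule A stands on the side of O6, and at the end C1 does. Then I check the axis itself. At the transition state C7-N4 of molecule A comes to 1.43 Å; it is 1.37 Å at the start and 1.36 Å at the end. H5 sits on the side-chain amide nitrogen, and I have a pair of atoms to watch from there. At the start the distance H5···O6 of molecule A is 4.1 Å, at the transition state 4.2 Å, at the end 2.1 Å. H5···N8 of molecule A reads 2.3 Å in the transition state, against 2.2 Å at the start and 4.1 Å at the end. I look at the bonds beside the axis. A turn about C7-C3 of molecule A comes with the motion. I compare the two ends. The end minus the start of molecule A is 0.4 kcal/mol, too little to call one the lower. OrbMol v2 was built to copy ωB97M-V in def2-TZVPD. I move to the other axis and read a barrier of 17.9 kcal/mol for molecule B. C11 and C13 of molecule B trade places: C11 is on the side of O14 at the start, C13 at the end. I follow the angles around the amide. The dihedral angle O14-C12-N9-C11 of molecule B goes from about 0° at the start to 66° at the saddle and to about -175° at the end. At the start the dihedral angle O14-C12-N9-C13 of molecule B is about 180°, at the saddle point -71°, at the end about 0°. At the saddle point both groups on N9 of molecule B lean toward O14, one on each face of the carbonyl plane. Now I go through the bonds. C12-N9 of molecule B goes from 1.36 Å at the start to 1.44 Å in the transition state and to 1.37 Å at the end. At the saddle point C12-O14 of molecule B comes to 1.21 Å; it is 1.22 Å at the start and 1.22 Å at the end. C12-C15 of molecule B moves from 1.52 Å through 1.51 Å at the saddle to 1.52 Å. I count around the nitrogen. The sum of the three bond angles at N9 of molecule B reads about 345° at the saddle, against 360° at the start and 360° at the end. The ethyl group takes part. A turn about C15-C12 of molecule B comes with the motion. The piperidine ring takes part too. A turn about N9-C13 of molecule B comes with the motion. The torsion C12-N9-C13-C10 of molecule B goes from about 125° at the start to 86° at the saddle point and to about 125° at the end. I finish with the ends. End minus start of molecule B comes to 0.8 kcal/mol, and the two count as level. A single way over the top was found per molecule, and more may exist. Which axis costs more? Molecule B has the higher barrier, 5.8 kcal/mol above that of molecule A.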